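What is the barrier of the step `O=c1o[cH:7][cH:1][cH:9][c:6]1F.C[C:3]#[C:4]C=O>>C[C:3]1=[C:4](C=O)[C@H:7]2OC(=O)[C@:6]1(F)[CH:9]=[CH:1]2`, and from where is it counted? In the pyrone, C6 bears the fluorine and stands next to the ring carbonyl carbon, while C7 carries a hydrogen and is bonded to the ring oxygen. In the alkyne, C3 bears the methyl group and C4 bears the aldehyde group. On going to the product, C6-C3 and C7-C4 form as new bonds, C6-C9 and C1-C7 each drop to a single bond, C3-C4 drops from a triple to a double bond, and C9-C1 rises to a double bond. As drawn, from left to right, this step is a Diels-Alder reaction of a 2-pyrone with an alkyne.

The forecaster reasoned that the ring oxygen would make C7 electron-rich (a mistake, since that oxygen's pi donation enriches C1 and C6 instead) and that the aldehyde would make C3 electron-poor. From that mistaken view of C7, it judged that pairing C7 with C4 would be the less natural polarity match. It expected the fluorine on C6 and the methyl group on C3 to push the barrier up. The forecaster argued that the pyrone would have to surrender partial delocalization, and it expected a reluctant diene. For the overall step, the forecaster reasoned that two new sigma bonds in place of two pi bonds would release much energy. It expected the lost delocalization, the lactone bridge and the quaternary fluorinated carbon to pay back part of that, and the conjugated aldehyde should recover a little. The forecaster concluded that the adduct should lie clearly below the separated molecules.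

Barriers are counted from the separated molecules; unless something else is named they are given in electronic energy, in the gas phase, at ωB97M-V/def2-TZVP//B3LYP-D3(BJ)/def2-SVP. The calculation gives a 17.0 kcal/mol barrier in electronic energy above the separated molecules at ωB97M-V/def2-TZVP//B3LYP-D3(BJ)/def2-SVP in the gas phase. The blind forecast of 28.0 kcal/mol for the barrier in electronic energy above the separated molecules at ωB97M-V/def2-TZVP//B3LYP-D3(BJ)/def2-SVP in the gas phase lies 11.0 kcal/mol over the calculated value.

With zero-point energy included, the figure becomes an 18.0 kcal/mol barrier in electronic energy with zero-point energy above the separated molecules at ωB97M-V/def2-TZVP//B3LYP-D3(BJ)/def2-SVP in the gas phase. The enthalpy of activation is the enthalpy difference between saddle point and starting point, each counted as electronic energy plus zero-point and thermal energy. For this step the saddle point stands at a 17.3 kcal/mol barrier in enthalpy above the separated molecules at ωB97M-V/def2-TZVP//B3LYP-D3(BJ)/def2-SVP in the gas phase. In free energy the step has a 32.1 kcal/mol barrier in free energy (harmonic, 1 atm) above the separated molecules at ωB97M-V/def2-TZVP//B3LYP-D3(BJ)/def2-SVP in the gas phase. Grimme's treatment of the low modes yields a 32.0 kcal/mol barrier in free energy (low modes after Grimme, 1 atm) above the separated molecules at ωB97M-V/def2-TZVP//B3LYP-D3(BJ)/def2-SVP in the gas phase. With the other standard state, the harmonic treatment yields a 30.2 kcal/mol barrier in free energy (harmonic, 1 M) above the separated molecules at ωB97M-V/def2-TZVP//B3LYP-D3(BJ)/def2-SVP in the gas phase. The low-mode treatment then comes to a 30.1 kcal/mol barrier in free energy (low modes after Grimme, 1 M) above the separated molecules at ωB97M-V/def2-TZVP//B3LYP-D3(BJ)/def2-SVP in the gas phase.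

The zero can also be the complex of the two partners, the minimum at the reactant end of the path. From there the climb comes out as a 24.4 kcal/mol barrier in electronic energy above the complex of the two partners at ωB97M-V/def2-TZVP//B3LYP-D3(BJ)/def2-SVP in the gas phase. From the same complex, the free-energy count stands at a 27.8 kcal/mol barrier in free energy (harmonic, 1 M) above the complex of the two partners at ωB97M-V/def2-TZVP//B3LYP-D3(BJ)/def2-SVP in the gas phase. Counted from the complex of the two partners the barrier in electronic energy at B3LYP-D3(BJ)/def2-SVP in the gas phase is 10.6 kcal/mol higher than counted from the separated molecules. The depth of the complex is no sharp number here: in a double-zeta basis close partners borrow each other's basis functions, and that lowers both the complex and the transition state by a few kcal/mol against the separated molecules.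

The step has a reaction energy of -37.4 kcal/mol in electronic energy between the minima at the two ends of the path at ωB97M-V/def2-TZVP//B3LYP-D3(BJ)/def2-SVP in the gas phase. It also shows a reaction energy of -32.1 kcal/mol in electronic energy between the minima at the two ends of the path at B3LYP-D3(BJ)/def2-SVP in the gas phase. Its two sides have a reaction energy of -44.8 kcal/mol in electronic energy between the separate, relaxed molecules of the two sides at ωB97M-V/def2-TZVP//B3LYP-D3(BJ)/def2-SVP in the gas phase. The blind forecast of -22.0 kcal/mol for the reaction energy in electronic energy between the separate, relaxed molecules of the two sides at ωB97M-V/def2-TZVP//B3LYP-D3(BJ)/def2-SVP in the gas phase lies 22.8 kcal/mol over the calculated value.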